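`C[C@@H:9]1[CH:4]=[C:8](c2ccccc2F)[CH2:1][N:3]=[N:2]1`

C9-N2 and C1-N3 are the two bonds that have to break, and nothing new has to be joined: every other change is a change of order between atoms already bonded. C9-C4 rises to a double bond, C8-C1 rises to a double bond, N3-N2 rises to a triple bond, and C4-C8 drops to a single bond. With the reacting atoms labelled, the whole change is `C[C@@H:9]1[CH:4]=[C:8](c2ccccc2F)[CH2:1][N:3]=[N:2]1>>C/[CH:9]=[CH:4]/[C:8](c1ccccc1F)=[CH2:1].[N:3]#[N:2]`.

The starting material, `C[C@@H]1C=C(c2ccccc2F)CN=N1`, is a six-membered ring of four carbons and two nitrogens, and the two nitrogens are joined to each other by a double bond. With its labels it is `C[C@@H:9]1[CH:4]=[C:8](c2ccccc2F)[CH2:1][N:3]=[N:2]1`. Going round the ring, N2 is attached to C9, C9 to C4, C4 to C8 through the ring's carbon-carbon double bond, C8 to C1, C1 to N3, and N3 back to N2. C9 carries a methyl group and one hydrogen, and it is the ring's one stereocentre. C4 carries one hydrogen. C8 carries a phenyl ring with a fluorine on the carbon beside the point of attachment. C1 is a methylene carbon with two hydrogens.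

Two molecules come out. N3 and N2 leave as dinitrogen, `N#N`, with no group on either atom. C9, C4, C8 and C1 remain as an open chain of four carbons, the diene `[CH2:1]=[C:8](/[CH:4]=[CH:9]/C)c1ccccc1F`. Each group stays on its own carbon: the methyl group on C9, the hydrogen on C4, the fluorophenyl group on the inner carbon C8, and C1 is the methylene end of the chain. Across C9-C4 the drawing puts the methyl group and C8 on opposite sides. The product as drawn has no stereocentre.

36 reactions that we have computed ourselves make up a card of this reaction's class: each, as drawn, a retro-Diels-Alder loss of dinitrogen from a 3,6-dihydropyridazine to a diene, each with a path that joins its two ends; all of them start from a 3,6-dihydropyridazine with groups beside nitrogen and on the double bond, and vary in the group on a double-bond carbon of 3,6-dihydropyridazine, with a fixed methyl group on the saturated ring carbon on the far side of the double bond. At ωB97M-V/def2-TZVP//B3LYP-D3(BJ)/def2-SVP in the gas phase, all energies are electronic; a barrier counts from the minimum at the reactant end of the path. The card's barriers have a median of 12.3 kcal/mol; eight of ten lie between 11.6 kcal/mol and 12.9 kcal/mol. Tried on its own members, each left out in turn, the median of the others misses the calculated barrier by 0.5 kcal/mol on the mean; 97% of these estimates lie within two kcal/mol. Left out in its turn, this reaction is given 12.3 kcal/mol. Calculated, the barrier is 12.4 kcal/mol. This barrier lies inside the span in which eight of ten of the card's barriers lie. The estimate came out 0.1 kcal/mol too low, a miss smaller than the card's mean error of 0.5 kcal/mol. At the saddle point, for C9-N2 the card's middle eight tenths run from 1.84 Å to 1.90 Å, the card's estimate is 1.87 Å, the calculated length 1.89 Å; for C1-N3 the card's middle eight tenths run from 1.74 Å to 1.81 Å, the card's estimate is 1.78 Å, the calculated length 1.77 Å. By how far its bonds have changed, this is an early transition state.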